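Exam question: for the step `C[CH:7]=[CH2:5].N[C:9](=O)[N:1](O)O>>C[CH:7]([CH2:5][C:9](N)=O)[N:1](O)O`, by how much and with which sign do the barriers from two kinds of calculation on one set of geometries differ, does this step go with its class, and what allowance does that leave for a next step of the class? C7 of propene carries a methyl group and one hydrogen and is double-bonded to C5, a methylene end. In the other molecule, a urea, the carbonyl carbon C9 bears an amino group and its oxygen and is bonded to N1, which carries two hydroxy groups and no hydrogen. A carbon-carbon bond forms, a carbon-nitrogen bond forms, a carbon-nitrogen bond breaks and a carbon-carbon double bond becomes a single bond: this step and the other members of its class, steps that start from two molecules, taken from a public data set and computed anew, share this pattern of bonds. For the class it counts which bonds change and which of them share an atom, nothing else in the molecules; no member has more than 10 non-hydrogen atoms. N1-C9 breaks, which parts the urea between its carbonyl carbon and the nitrogen with the hydroxy groups. C5-C9 forms at the methylene end of the alkene, C7-N1 forms at the carbon with the methyl group, and C7-C5 drops to a single bond. At the saddle point the reacting atoms C5, C7, N1 and C9 form a ring of four atoms. The product `C[CH:7]([CH2:5][C:9](N)=O)[N:1](O)O` is an open-chain amide: C9 now bears C5 in place of N1, C5 links C7 to the amide carbon, and C7 bears N1 beside its methyl group. On geometries from B3LYP-D3(BJ)/def2-SVP throughout: electronic energies in the gas phase, with barriers from the separated molecules. 46.3 kcal/mol at B3LYP/def2-SVP, 39.0 kcal/mol at B3LYP-D3(BJ)/def2-SVP: this step's barrier moves by -7.3 kcal/mol between the two. In its class, 217 steps computed alike, the same change comes to -7.1 kcal/mol in the median and to between -9.3 kcal/mol and -5.9 kcal/mol in eight of ten: this step lies inside that span. For a next step computed alike expect the barrier at B3LYP-D3(BJ)/def2-SVP within 2.2 kcal/mol of its barrier at B3LYP/def2-SVP plus the class's median: the sum lay that near in eight of ten or more of the steps counted. This step's own barriers, 46.3 kcal/mol at B3LYP/def2-SVP and 39.0 kcal/mol at B3LYP-D3(BJ)/def2-SVP, differ by 7.3 kcal/mol; with the median added the sum reads 39.2 kcal/mol and misses by 0.2 kcal/mol: within the allowance. The 217 steps counted include this step.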